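`C[C@:1](C(F)(F)C(F)(F)F)([CH2:6][CH:8]=[CH2:7])[CH:4]=[CH2:3]>>C/[C:1](C(F)(F)C(F)(F)F)=[CH:4]\[CH2:3][CH2:7][CH:8]=[CH2:6]`

`C[C@:1](OC(F)(F)F)([CH2:6][CH:8]=[CH2:7])[CH:4]=[CH2:3]>>C/[C:1](OC(F)(F)F)=[CH:4]\[CH2:3][CH2:7][CH:8]=[CH2:6]`

Read from left to right, both reactions drawn here are of one class: each is a Cope rearrangement.

One thing changes between the two structures: the group on C1. The pentafluoroethyl member carries a two-carbon chain with five fluorines there, joined to C1 through carbon; the trifluoromethoxy member carries a trifluoromethyl group joined to C1 through an oxygen. Everything else in the drawings is the same. Each starting material is an open-chain diene built around C1, a carbon with four different substituents: the changed group, a methyl, a vinyl group (C4 with its terminal C3) and an allyl group (C6, then C8 with its terminal C7). In both reactions the new bond C7-C3 forms and C6-C1 breaks. In the same step C1-C4 and C8-C6 each rise to a double bond, while C7-C8 and C4-C3 each drop to a single bond. The reacting atoms form a ring of six atoms. The changed group stands directly on C1, an atom that loses one bond and gains another. Each product is again an open-chain diene: C1 holds the methyl and the changed group on its double bond to C4, and a link of C3 and C7 runs from C4 to C8, which ends in the terminal double bond to C6.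

Two barriers that lie 1.0 kcal/mol or less apart count as too close to call; the level B3LYP-D3(BJ)/def2-SVP and the gas phase hold for every barrier here; a barrier means, for both members, the height above the reactant at its lowest located minimum; one set of geometries, from B3LYP-D3(BJ)/def2-SVP, serves both kinds of energy, and the harmonic frequencies come from there too; the free energies are for 298.15 K, each molecule taken as an ideal gas at 1 atm.

The barriers in electronic energy are 27.7 kcal/mol for the pentafluoroethyl member and 32.5 kcal/mol for the trifluoromethoxy member; the gap is 4.8 kcal/mol, and the lower barrier is the pentafluoroethyl member's.

The pentafluoroethyl member's barrier stands at 28.6 kcal/mol and the trifluoromethoxy member's at 33.3 kcal/mol in free energy; between the two lies a gap of 4.7 kcal/mol, the pentafluoroethyl member being the lower.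

The pentafluoroethyl member's barrier moves by +0.9 kcal/mol from electronic energy to free energy, the trifluoromethoxy member's by +0.8 kcal/mol; with its sign, as the trifluoromethoxy member's barrier less the pentafluoroethyl member's, the gap reads +4.8 kcal/mol and then +4.7 kcal/mol: a move of 0.1 kcal/mol.

Across 249 counted pairs of 192 reactions in this class, the same change of the kind of energy moves a barrier by 0.7 kcal/mol in the median and a pair's gap by 0.4 kcal/mol, sizes without sign; eight of ten gaps move by 0.7 kcal/mol or less; among the 150 pairs with a called gap in electronic energy the order is the same in free energy for 139, the other way round for none and too close to call for 11; this pair is among those counted.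

Should a further pair of this class come up, what the gap is in electronic energy serves as the estimate in free energy, and 0.7 kcal/mol is what eight of ten keep within; a barrier by itself moves by 0.7 kcal/mol in the median, more than a gap (0.4 kcal/mol) but less than twice as far; these numbers leave aside how near the harmonic treatment comes to the truth.

Worked on this pair: a move of 0.1 kcal/mol, within the 0.7 kcal/mol that eight of ten keep; the order of the two holds, with the pentafluoroethyl member the lower in electronic energy as in free energy.

How often such an estimate holds was counted on some computed cases of the class; for further cases it may hold less often.

The electronic barriers are better taken from ωB97M-V/def2-TZVP, which on the same geometries gives 34.7 kcal/mol for the pentafluoroethyl member and 39.5 kcal/mol for the trifluoromethoxy member.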